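`O=C(N=C(N)N)c1n[c:3](c(NC(C)(C)C)nc1N)[Cl:9].C[NH:1]C`

Bonds to track: C3-N1 and C3-Cl9, in `O=C(N=C(N)N)c1n[c:3](c(NC(C)(C)C)nc1N)[Cl:9].C[NH:1]C>>[NH+:1](C)([c:3]1nc(C(=O)N=C(N)N)c(nc1NC(C)(C)C)N)C.[Cl-:9]`. C3-N1 forms and C3-Cl9 breaks. In kind, the step is an attack by a neutral amine at a heteroaryl carbon that bears chlorine.

Reading the drawing: the ring of the substrate is six-membered, with two ring nitrogens. C3 is one of its carbons, bonded to Cl9, to a ring nitrogen and to the carbon that bears the tert-butylamino group. In the dimethylamine, N1 carries two methyl groups and a hydrogen. Both reactants are neutral. In the products N1 keeps that hydrogen and both methyl groups, gains C3 and has a positive formal charge, and chloride stands apart as an anion.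

Open questions for later me: how high is the saddle point, and how does its number shift with the kind of energy and with the zero?

For the numbers, the measure is gas-phase electronic energy, from the separate molecules, except where stated. The energies and structures were obtained with a neural network potential, OrbMol v2.

In the calculation the step has a barrier of 27.6 kcal/mol above the separated molecules, in electronic energy. The path was followed from one starting conformer.

Next kind of energy on hand: free energy, with low modes treated after Grimme. That treatment counts each vibration as something between a spring-like oscillator and a free rotor, nearer the rotor the softer the vibration. With this kind of energy the same saddle point has a barrier of 42.3 kcal/mol above the separated molecules, in free energy (298 K and 1 atm, Grimme's treatment of low modes). On the scale of free energy, the barrier from the isolated molecules is 14.7 kcal/mol above its value in electronic energy.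

Now the zero. From where is the count made? Two partners offer two options: the molecules apart, or the two held as a bound pair. For the bound pair of substrate and dimethylamine, the computation yields a barrier of 34.1 kcal/mol above the partners' complex, in electronic energy. The electronic barrier is 6.5 kcal/mol higher from the partners' complex than from the separated molecules. The same pair also comes with a barrier of 36.5 kcal/mol above the complex of both partners, in free energy.

Last question: where does the step go?

The step has a -18.0 kcal/mol reaction energy from start to end of the path, with the products still together as an ion pair (the zero here is the complex, not the separate molecules), in electronic energy. The potential was fitted to ωB97M-V/def2-TZVPD. To match DFT on similar steps, the energy of the saddle point was lowered by three tenths of a kcal/mol.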